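The forecaster in this case could see the structures, the bonds that change, the level, the medium and the question asked; it could see no number of the calculation. The reaction in view is `c1(Cl)[c:6]([Cl:4])c2c(cnn2C[C@H](C)N)cc1.c1c[c:1](ccc1)[O-:7]>>[c:1]1(ccccc1)[O:7][c:6]1c2n(C[C@H](C)N)ncc2ccc1Cl.[Cl-:4]`. The substrate is a fused system of a five-membered ring with two adjacent nitrogens and a six-membered carbon ring. The six-membered ring bears two chlorines on neighbouring carbons. One ring nitrogen carries a side chain with a primary amine. Of the two chlorines, Cl4 stands on C6. The phenoxide bears its formal negative charge on O7, which is bonded to C1 of a benzene ring. C6-O7 forms and C6-Cl4 breaks, and chloride appears as the second product.

The drawing shows an attack by an anionic nucleophile at an aromatic carbon that bears a halogen.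

The forecaster reasoned that the ring carried no nitro or cyano group to hold negative charge in a deep addition intermediate. It expected a single transition state in which the oxygen would arrive as the chloride departed. The forecaster judged the phenoxide a modest nucleophile because its charge was spread into its own ring. It expected the two partners to be fairly firmly bound through the oxygen anion, and it thought that part of this binding would be lost as the oxygen moved to C6. The forecaster also thought that the position of C6 near the nitrogen substituent and its side chain would cost some energy. From these factors the forecaster inferred a figure for the barrier. Because the ring would accept charge poorly, the forecaster reasoned that the oxygen would have to come quite close before the chloride left. It expected a transition state with C6-O7 well above a normal aryl ether length and with C6-Cl4 clearly stretched.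

Now to the calculation: barriers start from the complex of the two partners, in gas-phase electronic energy, except where stated. Behind both energies and geometries stands OrbMol v2, a neural network potential.

This step has a 19.4 kcal/mol barrier, and the blind forecast of 27.0 kcal/mol for the barrier proved 7.6 kcal/mol too high. The balance of the step is a reaction energy of -13.5 kcal/mol between the minima at either end, where the products remain together as one complex. The path began from one initial conformer.

Bonding at the saddle point is the next question. Bond orders (Wiberg) and charges come from GFN2-xTB. The two changing bonds at C6 show a bond order of 0.47 for C6-O7 in the transition state and a bond order of 0.86 for C6-Cl4. The bond from O7 into its own ring shows a bond order of 1.19 for C1-O7.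

The distances remain. The carbon-oxygen bond is the one that forms, and the optimised structures give C6-O7 measuring 1.37 Å at the product end. Beside it stands a C6-O7 distance of 1.81 Å at the transition state, and the forecast of 1.80 Å for C6-O7 turned out 0.01 Å too short. The carbon-chlorine bond is the one that breaks, and the computation gives a C6-Cl4 length of 1.72 Å at the reactant end. Against that stands a C6-Cl4 distance of 1.81 Å at the saddle point, and the guess of 2.12 Å for C6-Cl4 proved 0.31 Å too long. The potential imitates ωB97M-V with def2-TZVPD. One shift fitted to DFT on related steps lowered the energy of the saddle point by three tenths of a kcal/mol.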